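Which bonds have to be made and broken in `C/[CH:4]=[CH:2]/[CH:1]=[CH:8]\[C:5](C1OCCO1)=[C:9]=O>>C[C@@H:4]1[CH:2]=[CH:1][CH:8]=[C:5](C2OCCO2)[C:9]1=O`? The step drawn here, read from left to right, is a six-electron ring closure of a dienylketene to a cyclohexa-2,4-dienone.

The one new bond is C9-C4, joining the ketene carbon that bears the oxygen to the methyl-bearing end of the diene. No pair of bonded atoms comes apart.

What is the molecule on the left? It is an open chain with a run of six carbons, C4, C2, C1, C8, C5 and C9, a methyl group at the C4 end and an oxygen at the C9 end. Its carbon-carbon double bonds lie between C4 and C2, between C1 and C8, and between C5 and C9. The first of these is drawn trans and the second cis.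

What becomes of these bonds? C2-C4 drops to a single bond, C1-C2 rises to a double bond, C8-C1 drops to a single bond, C5-C8 rises to a double bond and C9-C5 drops to a single bond.

What is the molecule on the right? It is a six-membered carbon ring, with the carbonyl carbon C9 lying between C4 and C5.

What sits at the reacting atoms? C4 carries a methyl group and one hydrogen, and on the right it is a stereocentre, drawn as a single configuration. C5 bears a dioxolane ring, attached through the ring carbon between its two oxygens.

A reaction energy is the difference between the reactant and the product, each at its lowest located minimum; all energies are electronic energies in the gas phase; only the level of the energy changes: the geometries are those of B3LYP-D3(BJ)/def2-SVP. This step's reaction energy is -23.0 kcal/mol at M06-2X/def2-TZVP and -25.4 kcal/mol at ωB97M-V/def2-TZVP: a shift of -2.4 kcal/mol. For this class (127 counted steps), the median shift is -2.3 kcal/mol and eight of ten fall between -3.1 kcal/mol and -1.8 kcal/mol; this step is among those counted and lies inside that span. As to a further step of the class, the class's rule gives its reaction energy at ωB97M-V/def2-TZVP as the one at M06-2X/def2-TZVP less 2.3 kcal/mol; the margin is 0.8 kcal/mol, that span's farthest reach from its median; what the margin covers is the shift's spread among the counted steps, not the error of either level. This step by the rule: -23.0 kcal/mol less 2.3 kcal/mol comes to -25.3 kcal/mol; the value computed at ωB97M-V/def2-TZVP is -25.4 kcal/mol; the difference, 0.1 kcal/mol, is inside the margin.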